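`C/[CH:3]=[CH:7]/[CH2:9][B-:5](F)(F)[N+:2](C1OCCO1)=[CH2:6]`

C3-C6 forms. C9-B5 breaks. The reaction as drawn is `C/[CH:3]=[CH:7]/[CH2:9][B-:5](F)(F)[N+:2](C1OCCO1)=[CH2:6]>>C[C@H:3]([CH2:6][N:2](C1OCCO1)[B:5](F)F)[CH:7]=[CH2:9]`. The step drawn here, read from left to right, is a transfer of the allyl group from boron to the imine carbon within the adduct of an allylborane with an imine, over a ring of six, giving an aminoborane.

In the reactant, B5 carries two fluorine atoms and is bound to N2 and to C9. B5 bears the formal negative charge and N2 the formal positive one. N2 is joined by a double bond to the methylene end C6, and it also carries the carbon between the two oxygen atoms of a five-membered ring. From boron the chain runs through the methylene carbon C9 to C7, which is joined by a double bond to C3, and C3 bears a methyl group. Linking C3 to C6 closes the sequence C3, C7, C9, B5, N2, C6 into a ring of six atoms. In the drawing, C3-C7 drops to a single bond, C7-C9 rises to a double bond and N2-C6 drops to a single bond. The product therefore has a terminal vinyl group made of C7 and C9 on C3. C3 is now a stereocentre bearing that vinyl group, the methyl group, a hydrogen atom and C6. N2 stands between C6, the ring carbon and B5, and the drawing of the product has no formal charges.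

The level is B3LYP-D3(BJ)/def2-SVP in the gas phase, the energies are given in electronic energy and a barrier is counted from the minimum at the reactant end of the path, unless something else is named. For the bonds, by bond order is meant the Wiberg bond order in the IAO basis, by charge the IAO charge. The bonds to watch along the path are C3-C6 and C9-B5. At 25% of the stretch of the path in which the bonds change, the electronic energy at B3LYP-D3(BJ)/def2-SVP in the gas phase is 5.9 kcal/mol above the minimum at the reactant end of the path, with C3-C6 at 2.44 Å (bond order 0.15), C9-B5 at 1.70 Å (0.77).

Where does the transition state lie? The transition state is reached at 48% of the stretch of the path in which the bonds change. What lengths and bond orders do C3-C6 and C9-B5 have at that stage of the path? At 48% of the stretch of the path in which the bonds change, the electronic energy at B3LYP-D3(BJ)/def2-SVP in the gas phase is 10.1 kcal/mol above the minimum at the reactant end of the path, with C3-C6 at 2.09 Å (bond order 0.45), C9-B5 at 1.88 Å (0.54). What do the bond orders say of its position? Early or late is judged here by the bond orders: on average the two forming and breaking bonds have come 42% of their way at the transition state (early under 40%, late over 60%), which makes it central; the place on the way, in per cent of the stretch, is a second measure. In the optimised saddle point the reacting atoms form the ring of six as a boat: they lie roughly as in the boat form of cyclohexane, not as in its chair form.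

How high is the climb to this structure? The calculation gives a barrier of 10.1 kcal/mol at B3LYP-D3(BJ)/def2-SVP in the gas phase, in electronic energy, above the minimum at the reactant end of the path. Beside it stands a barrier of 14.1 kcal/mol at ωB97M-V/def2-TZVP//B3LYP-D3(BJ)/def2-SVP in the gas phase, in electronic energy, above the minimum at the reactant end of the path. The path has a single stage.

What do C3-C6 and C9-B5 look like on the product side of the saddle point? At 97% of the stretch of the path in which the bonds change, the electronic energy at B3LYP-D3(BJ)/def2-SVP in the gas phase is 14.4 kcal/mol below the minimum at the reactant end of the path, with C3-C6 at 1.60 Å (bond order 0.93), C9-B5 at 2.53 Å (0.06). The point at 97% of that stretch is not the path's end: its energy stands 9.7 kcal/mol above the minimum at the product end of the path. The step has a reaction energy of -24.1 kcal/mol at B3LYP-D3(BJ)/def2-SVP in the gas phase, in electronic energy, between the minima at the two ends of the path.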